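Bonds to make in `C1COC([c:4]2[n:6][n:10][cH:11][n:8][n:2]2)O1.C[C:9]#[CH:1]>>C[C:9]1=[CH:1][C@@H:11]2[N:10]=[N:6][C@@:4]1(C1OCCO1)[N:2]=[N:8]2`: C11-C1 forms and C4-C9 forms, and no bond breaks outright as drawn. Reading the left side, a six-membered ring runs C4, N6, N10, C11, N8, N2, with four nitrogens and two carbons. C4 carries a five-membered ring with two oxygens, and C11 carries hydrogen. In the alkyne, C9 bears the methyl group and C1 is the terminal carbon with its hydrogen. So the terminal alkyne carbon ends up on the ring carbon with the hydrogen, and the methyl-bearing carbon on the ring carbon with the oxygen ring. On the right side, C4 and C11 are bridgeheads joined by three bridges of two atoms each: N10-N6, N8-N2 and C1-C9. As drawn, N8-N2 and N10-N6 each rise to a double bond. C11-N8, N2-C4, C11-N10 and N6-C4 each drop to a single bond. C1-C9 drops from a triple to a double bond.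

The step drawn here, read from left to right, is a Diels-Alder reaction of an azine with an alkyne.

The saddle point and the minima on both sides were optimised at B3LYP-D3(BJ)/def2-SVP, and every other level below is a single point on those geometries. Open questions: what does each level give for the barrier and for the reaction energy, and what is the shift against the geometry's own level?

Unless something else is named, barriers are counted from the separated molecules and given in electronic energy, in the gas phase, at B3LYP-D3(BJ)/def2-SVP. The calculation gives a barrier that comes to 12.4 kcal/mol above the separated molecules, in electronic energy at B3LYP-D3(BJ)/def2-SVP in the gas phase. For the whole step it has a reaction energy that comes to -41.2 kcal/mol between the separate, relaxed molecules of the two sides, in electronic energy at B3LYP-D3(BJ)/def2-SVP in the gas phase.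

Now one basis set for another under the same functional, with the structures left untouched: B3LYP-D3(BJ)/def2-TZVP is the next level. This single point yields a barrier that comes to 16.3 kcal/mol above the separated molecules, in electronic energy at B3LYP-D3(BJ)/def2-TZVP//B3LYP-D3(BJ)/def2-SVP in the gas phase. Beside it stands a reaction energy that comes to -35.3 kcal/mol between the separate, relaxed molecules of the two sides, in electronic energy at B3LYP-D3(BJ)/def2-TZVP//B3LYP-D3(BJ)/def2-SVP in the gas phase. From B3LYP-D3(BJ)/def2-SVP to B3LYP-D3(BJ)/def2-TZVP//B3LYP-D3(BJ)/def2-SVP the barrier, counted from the separated molecules, rises by 3.9 kcal/mol; both barriers are in electronic energy in the gas phase.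

Then the functional changes and the basis set stays, which brings in PBE0-D3(BJ)/def2-TZVP. On the same structures the calculation has a barrier that comes to 12.9 kcal/mol above the separated molecules, in electronic energy at PBE0-D3(BJ)/def2-TZVP//B3LYP-D3(BJ)/def2-SVP in the gas phase. For the step as a whole there is a reaction energy that comes to -45.7 kcal/mol between the separate, relaxed molecules of the two sides, in electronic energy at PBE0-D3(BJ)/def2-TZVP//B3LYP-D3(BJ)/def2-SVP in the gas phase. From B3LYP-D3(BJ)/def2-SVP to PBE0-D3(BJ)/def2-TZVP//B3LYP-D3(BJ)/def2-SVP the barrier, counted from the separated molecules, moves by 0.5 kcal/mol: the two values count as about the same; both barriers are in electronic energy in the gas phase.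

Last, functional and basis set both differ from the geometry's own level. This single point yields a barrier that comes to 13.5 kcal/mol above the separated molecules, in electronic energy at M06-2X/6-31G(d)//B3LYP-D3(BJ)/def2-SVP in the gas phase. Beside it stands a reaction energy that comes to -44.6 kcal/mol between the separate, relaxed molecules of the two sides, in electronic energy at M06-2X/6-31G(d)//B3LYP-D3(BJ)/def2-SVP in the gas phase. From B3LYP-D3(BJ)/def2-SVP to M06-2X/6-31G(d)//B3LYP-D3(BJ)/def2-SVP the barrier, counted from the separated molecules, rises by 1.1 kcal/mol; both barriers are in electronic energy in the gas phase.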